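Problem. The formamide `CC(C)NC=O` gives up methane from its isopropyl carbon: `C[CH:5]([NH:1]C=O)[CH3:3]>>C[C-:5]=[NH+:1]C=O.[CH4:3]`. How high is the barrier above the reactant, and what is the reaction energy, in the convention given next? The data set of Grambow, Pattanaik and Green reports no path followed down from this saddle point; it checked that the motion of the imaginary mode fits the bonds that change. The saddle point and the energies at B97-D3/def2-mSVP are the set's: electronic energies in the gas phase, each side as the set optimised it, the molecules of a side together as one complex. Ours, at B3LYP-D3(BJ)/def2-SVP on the set's geometries, are the bond orders (Wiberg, IAO basis), the IAO charges and any energy named at that level.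

Solution. Begin with the drawn structures. In the reactant C5 carries the hydrogen H5, the methyl carbon C3, a second methyl group and the nitrogen N1, which bears the formyl group. In the products the former H5 sits on C3 as methane, and C5 keeps only its other methyl group and N1. Two bonds at C5 are given up, C5-H5 breaks and C3-C5 breaks, while one bond, C3-H5, forms. The three reacting atoms C3, C5 and H5 make a ring of three atoms at the transition state.

The forecaster reasoned that giving up two bonds on one carbon for a single new one should be very costly. It reasoned that nitrogen could support the carbon left behind, but that the formyl group would compete for the nitrogen lone pair. The forecaster expected a strongly distorted saddle point, with H5 pulled away from C5 toward C3. The C3-C5 bond should, in the forecaster's view, be stretched but not yet severed there.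

What do the three distances look like? For reference, the optimised reactant has C5-H5 at 1.10 Å in the reactant and C3-C5 at 1.54 Å. The saddle point shows lengths of 1.43 Å for C3-H5 and 1.22 Å for C5-H5 and 2.38 Å for C3-C5 at the transition state. For the hydrogen's old bond, the forecast of 1.45 Å for C5-H5 is 0.23 Å longer than the calculated value. The forecast of 2.15 Å for C3-C5 is 0.23 Å shorter than the calculated value.

How far have the bonds changed in bond order? On average the three forming and breaking bonds stand at 40% of their change in bond order, and this is a central transition state.

Now the energies. The calculation finds a barrier above the reactant that comes to 78.8 kcal/mol. On that height: the blind forecast of 85.0 kcal/mol for the barrier lies 6.2 kcal/mol over the calculated value. Between the two sides lies a 62.4 kcal/mol reaction energy. For the way back, methane adding again to C5, there is a reverse barrier above the products' complex that comes to 16.4 kcal/mol.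

Answer: a barrier of 78.8 kcal/mol above the reactant at B97-D3/def2-mSVP; a reaction energy of 62.4 kcal/mol at B97-D3/def2-mSVP.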